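`C[CH2:1][C:9](=O)ON.C[NH:4]C`

Question: what does the barrier of the step below come to, and what margin belongs on a further step of its kind? The ring in which the bonds change holds four atoms at the saddle point, C1, C9, H4 and N4, and the step is `C[CH2:1][C:9](=O)ON.C[NH:4]C>>C[N:4](C)[CH2:1]C.NO[CH:9]=O`. This step is classed by the bonds that change in it: a carbon-hydrogen bond forms, a carbon-nitrogen bond forms, a carbon-carbon bond breaks and a hydrogen-nitrogen bond breaks; the other members are steps that start from two molecules, taken from a public data set and computed anew, that share this pattern. The sorting looks at the changing bonds and at which of them share an atom, at nothing beyond in the molecules; the members hold up to 10 non-hydrogen atoms. The first molecule, `C[CH2:1][C:9](=O)ON`, has a chain of three carbons that ends in the carbonyl carbon C9. C1 is the methylene carbon of that chain: it bears a methyl group and two hydrogens, and it is bonded to C9. C9 carries a doubly bonded oxygen and a singly bonded oxygen, and that second oxygen bears an amino group. The second molecule, `C[NH:4]C`, is dimethylamine: N4 bears two methyl groups and H4, the one hydrogen on that nitrogen. Neither molecule carries a formal charge. Two bonds break in the step, C1-C9 and N4-H4, and two form, C1-N4 and C9-H4. New in `C[CH2:1][N:4](C)C` is the C1-N4 bond: N4 now bears two methyl groups and an ethyl group, with no hydrogen on it. New in `NO[CH:9]=O` is the C9-H4 bond: C9 now bears the former H4, the doubly bonded oxygen and the oxygen with its amino group. One level throughout, B3LYP-D3(BJ)/def2-SVP, geometries and harmonic frequencies included; 298.15 K, ideal gases at 1 atm each; in this class two molecules meet at the saddle point; each barrier is taken from the separated molecules. A free energy of activation holds more than the electronic barrier: the changes in zero-point energy and thermal enthalpy, and the entropy change times minus the temperature. +8.8 kcal/mol: that is the correction of this step, whose barrier is 88.1 kcal/mol in electronic energy and 96.9 kcal/mol in free energy. Taken alone the entropy term amounts to +10.1 kcal/mol; joining two freely moving molecules into one unit at the saddle point trades translation and rotation for vibration. The class is counted over 88 steps: their median correction is +9.7 kcal/mol, and four in five of them fall between +8.3 kcal/mol and +11.2 kcal/mol; the step told here lies inside that range. Adding 9.7 kcal/mol to the electronic barrier of each of these steps gave the one in free energy to within 1.5 kcal/mol in at least four cases in five: the margin to keep. The rule's answer for this step is 97.8 kcal/mol, the calculated barrier 96.9 kcal/mol; they part by 0.9 kcal/mol: inside the margin. On the same geometries the more reliable ωB97M-V/def2-TZVP gives this step an electronic barrier of 95.6 kcal/mol.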